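`CC(=O)O[C@:6]1(C)[CH2:8][CH:9]=[N:1]1`

What happens to the ring opening when the acetoxy group on C6 is swapped for a 3,5-difluorophenyl group?

Start with what stays the same. Both reactions begin from the same kind of ring with a methyl group on C6: `CC(=O)O[C@:6]1(C)[CH2:8][CH:9]=[N:1]1>>CC(=O)O/[C:6](C)=[N:1]/[CH:9]=[CH2:8]` for the acetoxy member and `C[C@:6]1(c2cc(F)cc(F)c2)[CH2:8][CH:9]=[N:1]1>>C/[C:6](c1cc(F)cc(F)c1)=[N:1]\[CH:9]=[CH2:8]` for the 3,5-difluorophenyl member. Each reactant holds a four-membered ring. In that ring, C9 and N1 are joined by a double bond, and C8 is the methylene carbon between C9 and C6. In both reactions C8-C6 breaks, C8-C9 rises to a double bond, N1-C6 rises to a double bond, and C9-N1 drops to a single bond.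

One thing is changed: the second group on C6, acetoxy in one member and 3,5-difluorophenyl in the other. C6 is an atom that loses a bond, and the varied group stands directly on it. That leaves several open questions. Does the barrier move with this change? How long is the breaking bond at each transition state? What charge sits on its two carbons? Where does each step end?

Take the energy question to begin with. For all of these numbers, what follows is electronic energy at ωB97M-V/def2-TZVP on geometries from B3LYP-D3(BJ)/def2-SVP in the gas phase, with each barrier counted from the reactant at its lowest located minimum, wherever nothing else is named. In the calculation, from the acetoxy member to the 3,5-difluorophenyl member the barrier in electronic energy above the reactant at its lowest located minimum at ωB97M-V/def2-TZVP//B3LYP-D3(BJ)/def2-SVP in the gas phase goes up by 2.9 kcal/mol, from 33.3 kcal/mol to 36.2 kcal/mol.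

Now turn to the two transition states themselves. For the terms used from here on, by bond order is meant the Wiberg bond order in the IAO basis, by charge the IAO charge, at B3LYP-D3(BJ)/def2-SVP. As for the position of the saddle point along the path, the transition state is central in both members.

C6 is the atom that carries the change, and the bond it loses is C8-C6. The acetoxy member has C8-C6 at 2.13 Å at the transition state of the acetoxy member, and the 3,5-difluorophenyl member has C8-C6 at 2.16 Å at the transition state of the 3,5-difluorophenyl member.

Then come the two ends of that bond. At C6, where the group was changed, the charge on C6 at the transition state of the 3,5-difluorophenyl member, 0.19 e, is more negative than that at the transition state of the acetoxy member, 0.35 e. At the other end of the bond, the charge on C8 at the transition state of the acetoxy member, -0.38 e, and that at the transition state of the 3,5-difluorophenyl member, -0.36 e, are about the same.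

That leaves the open-chain products at the end of the step. For these, the reaction energy in electronic energy between the reactant and the product, each at its lowest located minimum at ωB97M-V/def2-TZVP//B3LYP-D3(BJ)/def2-SVP in the gas phase for the acetoxy member, -4.7 kcal/mol, and that for the 3,5-difluorophenyl member, -4.9 kcal/mol, are about the same.

Finally, the barrier in electronic energy above the reactant at its lowest located minimum at B3LYP-D3(BJ)/def2-SVP in the gas phase for the 3,5-difluorophenyl member, 31.2 kcal/mol, is higher than that for the acetoxy member, 28.8 kcal/mol.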